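What could the forecaster see before any calculation? It had the drawn structures, the list of bonds that change, the level and the medium; every energy and every distance lay out of its sight. The reaction as drawn is `O=C1C[O:7][C:4]1=[CH2:3].[CH2:8]=[CH2:5]>>O=C(C[O:7][CH2:5][CH3:8])[C:4]#[CH:3]`. Partner A is `[CH2:3]=[C:4]1[O:7]CC1=O`, which bears C3, C4, O7 and H3, and partner B is `[CH2:8]=[CH2:5]`, which bears C5 and C8. What has to be read off first is the connectivity. Partner A is a four-membered ring of C4, O7, a methylene carbon and a carbonyl carbon, and C4 carries the exocyclic double bond to C3, which bears H3. In the product that ring is gone: O7 is bound to C5 of an ethyl group, the former H3 is bound to C8, the C5-C8 double bond has become single, and C4 and C3 share a triple bond. Two bonds form, C8-H3 and C5-O7, and two break, C3-H3 and O7-C4. The six atoms H3, C3, C4, O7, C5 and C8 make up the ring of the transition state.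

From this the forecaster reasoned that H3 would be hard to move, since a vinylic carbon-hydrogen bond is strong. The forecaster thought ethylene a poor acceptor of hydrogen. Opening the four-membered ring at O7-C4 should give energy back. The forecaster judged the barrier from these opposing features. The forecaster pictured H3 in transit with C3-H3 clearly stretched. C5-O7 should form later and should still be long at the transition state. The forecaster reasoned that the gain from the opening ring and the cost of the strong vinylic bond would give a central transition state.

Does anything stop along the way? The path has a single stage. How high is the climb, then? Unless something else is named, an energy here is an electronic energy at ωB97M-V/def2-TZVP on geometries from B3LYP-D3(BJ)/def2-SVP in the gas phase, and a barrier is counted from the complex of the two partners. The calculation reaches a barrier of 94.7 kcal/mol in electronic energy above the complex of the two partners at ωB97M-V/def2-TZVP//B3LYP-D3(BJ)/def2-SVP in the gas phase. The blind forecast of 43.0 kcal/mol for the barrier in electronic energy above the complex of the two partners at ωB97M-V/def2-TZVP//B3LYP-D3(BJ)/def2-SVP in the gas phase lies 51.7 kcal/mol under the calculated value.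

Where is that energy spent? Distortion is the item to check: the electronic distortion energy of partner B at B3LYP-D3(BJ)/def2-SVP in the gas phase, 13.0 kcal/mol, is smaller than that of partner A, 107.6 kcal/mol. Opposite it stands an electronic interaction energy of -35.7 kcal/mol between the two distorted partners at the transition state at B3LYP-D3(BJ)/def2-SVP in the gas phase. Which pair of frontier orbitals lies closer? The gap from the HOMO of partner A to the LUMO of partner B at B3LYP-D3(BJ)/def2-SVP, 7.1 eV, is larger than the gap from the HOMO of partner B to the LUMO of partner A at B3LYP-D3(BJ)/def2-SVP, 5.5 eV.

Now the distances. The departing hydrogen starts from a C3-H3 distance of 1.09 Å at the reactant end of the path and stands at a C3-H3 distance of 1.64 Å at the transition state. The forecast of 1.40 Å for C3-H3 is 0.24 Å shorter than the calculated value. Two distances frame the new carbon-oxygen bond: a C5-O7 distance of 1.42 Å at the product end of the path and a C5-O7 distance of 2.20 Å at the transition state. The forecast of 2.00 Å for C5-O7 is 0.20 Å shorter than the calculated value. What of the remaining two bonds? The calculation has a C8-H3 distance of 1.25 Å and an O7-C4 distance of 1.45 Å.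

How far has each bond travelled in its change? By bond order is meant the Wiberg bond order in the IAO basis, by charge the IAO charge, at B3LYP-D3(BJ)/def2-SVP. For the two bonds to hydrogen, C3-H3 has covered 76% of the way to its product bond order at the transition state, and C8-H3 has covered 63% of the way to its product bond order. For the two bonds to oxygen, C5-O7 has covered 32% of the way to its product bond order, and O7-C4 has covered 12% of the way to its product bond order. On average the four forming and breaking bonds stand at 46% of their change in bond order. The blind forecast that the transition state would be central holds: this is a central transition state.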